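`O[c:5]1[nH][cH:9][cH:8][cH:1]1`

Three atoms make up the ring in which this step is decided: C5, C9 and the nitrogen that joins them. In the reactant `O[c:5]1[nH][cH:9][cH:8][cH:1]1` the nitrogen is already bonded to both carbons, and these two carbons have no bond to each other. In the product `O[C@:5]12N[C@H:9]1[CH:8]=[CH:1]2` they do. The whole step is `O[c:5]1[nH][cH:9][cH:8][cH:1]1>>O[C@:5]12N[C@H:9]1[CH:8]=[CH:1]2`.

What can be read off the drawings? The reactant is a five-membered ring with a hydroxyl group on C5 and a hydrogen on the nitrogen. C5-C9 forms across that ring. The product has two rings that share C5 and C9: one holds the nitrogen, the other holds C1 and C8. In the product drawing C5-C1 and C9-C8 are single bonds, and C1-C8 is a double bond. No bond of the drawn reactant is broken outright.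

That leaves several things open, and a drawing settles none of them. How close do C5 and C9 stand at a given point of the path? What does the molecule cost in energy there? Where along the way does the top lie? Do the four changing bonds move in one sweep or in separate phases?

Before any number can be trusted, its meaning has to be fixed. On the bonding side, the bond orders are of Wiberg's kind, in the IAO basis and the charges are IAO charges. On the energy side, energies are given in electronic energy at B3LYP-D3(BJ)/def2-SVP in the gas phase, unless something else is named, and a barrier is counted from the minimum at the reactant end of the path.

Now the walk from the reactant end. The thing to look at near the start of the stretch is the gap between C5 and C9, together with the price already paid: at 5% of the stretch of the path in which the bonds change the electronic energy at B3LYP-D3(BJ)/def2-SVP in the gas phase is 96.3 kcal/mol above the minimum at the reactant end of the path, with C5-C9 at 1.99 Å (bond order 0.18).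

Where is the top? According to the calculation, the transition state lies at 35% of the stretch of the path in which the bonds change. A position on the path is one measure; progress of the bonds is another, and judged by how far the bond changes have come, the transition state is central.

How far along does the new bond reach the middle of its own change? In the computed path C5-C9 reaches half of its change at 42% of the stretch of the path in which the bonds change.

The next place to look is beyond the top, again at the distance between the two carbons and at the energy that belongs to it: at 74% of the stretch of the path in which the bonds change the electronic energy at B3LYP-D3(BJ)/def2-SVP in the gas phase is 92.9 kcal/mol above the minimum at the reactant end of the path, with C5-C9 at 1.63 Å (bond order 0.77).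

What about the sequence of events among the four bonds? The answer is that along the path the bonds change in one stage.

The last question is the height of the top itself. The path has a barrier of 99.9 kcal/mol in electronic energy above the minimum at the reactant end of the path at B3LYP-D3(BJ)/def2-SVP in the gas phase. One model alone is thin ground for such a figure, and a second energy on the same geometries yields a barrier of 96.6 kcal/mol in electronic energy above the minimum at the reactant end of the path at ωB97M-V/def2-TZVP//B3LYP-D3(BJ)/def2-SVP in the gas phase.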